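I start with the drawing: `COC(=O)C[C@@H]1[C@@H](C)[C@@H:9]2[N:4]=[N:8][C@@:5]1(C(N)=O)[N:7]=[N:1]2>>COC(=O)C[C@@H]1[C@@H](C)[CH:9]=[N:4][N:8]=[C:5]1C(N)=O.[N:1]#[N:7]`. C5 is a bridgehead. It carries the carboxamide group. Its ring neighbour carries the side chain with the methyl ester. C9 is the other bridgehead. It carries one hydrogen. Its ring neighbour carries a methyl group. Two nitrogen bridges join C5 and C9. One bridge is N7 and N1, the other N8 and N4. N7 and N8 sit on C5. N1 and N4 sit on C9. Each bridge is drawn with a double bond.

I commit to the bonds now. C5-N7 breaks. N1-C9 breaks. N1 and N7 leave as `N#N`. C5-N8 rises to a double bond. C9-N4 rises to a double bond. N4-N8 drops to a single bond. What stays behind is a six-membered ring, `COC(=O)C[C@H]1C(C(N)=O)=NN=C[C@@H]1C`.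

The step drawn here, read from left to right, is a retro-Diels-Alder loss of dinitrogen from the bridged adduct of an azine and an alkene or allene.

What would one expect from these structures? The forecaster reasoned that the stable nitrogen molecule and the conjugated new ring should give a low barrier and an early transition state. The forecaster argued that the carboxamide on C5 could spread the developing p-character, so C5-N7 should run ahead of N1-C9. It expected one stage, with one transition state and no intermediate.

Now I walk the path. Unless something else is named, barriers are counted from the minimum at the reactant end of the path and given in electronic energy, in the gas phase, at B3LYP-D3(BJ)/def2-SVP. By bond order is meant the Wiberg bond order in the IAO basis. I take C5-N7 and N1-C9 as my two gauges. 1% into the stretch of the path in which the bonds change, the electronic energy at B3LYP-D3(BJ)/def2-SVP in the gas phase stands at 1.2 kcal/mol above the minimum at the reactant end of the path; C5-N7 is 1.58 Å long (bond order 0.86), N1-C9 is 1.52 Å long (0.91).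

Where does the transition state lie? The transition state comes at 26% of the stretch of the path in which the bonds change. The blind forecast that the transition state would be early holds: the two breaking bonds have made 38% of their change in bond order at the transition state, on average: by that measure (under 40% early, over 60% late) it is early; where it lies on the way, in per cent of the stretch, is another measure.

Do the two breaking bonds change together or one after the other? C5-N7 reaches half of its change at 31% of the stretch of the path in which the bonds change, and N1-C9 reaches half of its change at 36% of that stretch. The blind forecast that C5-N7 would change before N1-C9 along the path stays open: the calculation does not settle it.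

How many stages does the path have? The forecast that the path would run in one stage holds: the path has a single stage.

How high is the saddle point? The calculation gives a barrier that comes to 8.8 kcal/mol above the minimum at the reactant end of the path, in electronic energy at ωB97M-V/def2-TZVP//B3LYP-D3(BJ)/def2-SVP in the gas phase. The path's own profile carries a barrier that comes to 6.1 kcal/mol above the minimum at the reactant end of the path, in electronic energy at B3LYP-D3(BJ)/def2-SVP in the gas phase. The blind forecast of 15.0 kcal/mol for the barrier in electronic energy above the minimum at the reactant end of the path at B3LYP-D3(BJ)/def2-SVP in the gas phase came out 8.9 kcal/mol too high.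

Past the saddle point I read C5-N7 and N1-C9 again. 73% into the stretch of the path in which the bonds change, the electronic energy at B3LYP-D3(BJ)/def2-SVP in the gas phase stands at 14.2 kcal/mol below the minimum at the reactant end of the path; C5-N7 is 2.26 Å long (bond order 0.11), N1-C9 is 2.24 Å long (0.12). From the point at 73% of that stretch the energy has 25.4 kcal/mol yet to fall to the minimum at the product end of the path. The step carries a reaction energy that comes to -39.6 kcal/mol between the minima at the two ends of the path, in electronic energy at B3LYP-D3(BJ)/def2-SVP in the gas phase.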